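I start with the groups on the reacting atoms in `COC(=O)[C:7](/[CH:8]=[N:1]/c1cccc([N+](=O)[O-])c1)=[N+:9]=[N-:6]>>COC(=O)[c:7]1[cH:8][n:1](-c2cccc([N+](=O)[O-])c2)[n:6][n:9]1`: a methyl ester on C7 and a meta-nitrophenyl ring on N1. As drawn, from left to right, this step is a ring closure of an alpha-diazoimine to a 1,2,3-triazole.

The reactant is an open chain. C7 is the diazo carbon: besides the ester it carries the diazo group, with N9 attached directly and N6 at the outer end, and it is also joined to C8. C8 bears one hydrogen and is double-bonded to N1, the imine nitrogen. In the drawing, N9 has a formal positive charge and N6 a formal negative charge. The nitro group stands on the aryl ring, meta to the ring carbon that bears N1.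

The product is a five-membered heterocycle, with two carbons and three nitrogens in the ring. One new bond appears: N1-N6, which joins the imine nitrogen to the outer diazo nitrogen and closes the ring. No link between two atoms of the reactant is cut. With the ring written in alternating double bonds, C8-C7 rises to a double bond, and N1-C8 and C7-N9 each drop to a single bond. N1 is now a ring nitrogen bonded to three atoms: C8, N6 and the aryl carbon. N6 is bonded to N1 and N9, and the formal charges on N6 and N9 are gone. The ester group now stands on C7 as a ring carbon, and the one hydrogen of the ring is the one on C8.

A reaction energy is the difference between the reactant and the product, each at its lowest located minimum; the comparison is of electronic energies in the gas phase; both levels are run on one set of geometries, from B3LYP-D3(BJ)/def2-SVP. At B3LYP-D3(BJ)/def2-SVP this step's reaction energy is -12.0 kcal/mol; at ωB97M-V/def2-TZVP it is -16.4 kcal/mol: the reaction energy shifts by -4.4 kcal/mol. Among the 92 steps counted for this class, the median shift is -4.5 kcal/mol and eight of ten fall between -5.7 kcal/mol and -3.9 kcal/mol; among those counted, this step lies inside that span. On a further step of the class, take 4.5 kcal/mol off the value at B3LYP-D3(BJ)/def2-SVP, and the result estimates that step's reaction energy at ωB97M-V/def2-TZVP, allowing 1.2 kcal/mol, that span's farthest reach from its median; the margin is on the shift between the two levels alone, not on how accurate either level is. For this step the rule yields -12.0 kcal/mol less 4.5 kcal/mol, that is -16.5 kcal/mol; the calculation at ωB97M-V/def2-TZVP has -16.4 kcal/mol, 0.1 kcal/mol away, inside the margin.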